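In `FC(F)(F)[C:5]([C@H:8](F)[CH2:6][CH:3]=[CH2:2])=[CH2:9]>>FC(F)(F)/[C:5](=[CH:8]\F)[CH2:9][CH2:2][CH:3]=[CH2:6]`, the bond C2-C9 has to be made and the bond C6-C8 has to be broken. In the same step C3-C6 rises to a double bond, as does C8-C5, and C2-C3 drops to a single bond, as does C5-C9. As drawn, from left to right, this step is a Cope rearrangement. The reacting atoms form a ring of six atoms at the transition state, in the boat shape. How high is the climb to that saddle point? And how far does the quoted figure depend on the kind of energy, on the level of theory and on the medium?

Here the level is ωB97M-V/def2-TZVP//B3LYP-D3(BJ)/def2-SVP in the gas phase, energies are told in electronic energy and a barrier is measured from the reactant at its lowest located minimum, save where something else is named. For this rearrangement the calculation finds a 47.8 kcal/mol barrier at ωB97M-V/def2-TZVP//B3LYP-D3(BJ)/def2-SVP in the gas phase, in electronic energy, above the reactant at its lowest located minimum. Turning to zero-point energy, the same saddle point shows a 46.6 kcal/mol barrier at ωB97M-V/def2-TZVP//B3LYP-D3(BJ)/def2-SVP in the gas phase, in electronic energy with zero-point energy, above the reactant at its lowest located minimum. Enthalpy is the next kind, with a 46.1 kcal/mol barrier at ωB97M-V/def2-TZVP//B3LYP-D3(BJ)/def2-SVP in the gas phase, in enthalpy, above the reactant at its lowest located minimum. Free energy then brings a 48.3 kcal/mol barrier at ωB97M-V/def2-TZVP//B3LYP-D3(BJ)/def2-SVP in the gas phase, in free energy (harmonic, 1 atm), above the reactant at its lowest located minimum.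

The treatment of low modes after Grimme places the entropy of each vibration between that of a harmonic oscillator and that of a free rotor, the closer to the rotor the softer the vibration, while zero-point energy and enthalpy stay harmonic. With that treatment the step has a 47.6 kcal/mol barrier at ωB97M-V/def2-TZVP//B3LYP-D3(BJ)/def2-SVP in the gas phase, in free energy (low modes after Grimme, 1 atm), above the reactant at its lowest located minimum. Changing the standard state gives a 48.3 kcal/mol barrier at ωB97M-V/def2-TZVP//B3LYP-D3(BJ)/def2-SVP in the gas phase, in free energy (harmonic, 1 M), above the reactant at its lowest located minimum. The same change, applied to the low-mode treatment, gives a 47.6 kcal/mol barrier at ωB97M-V/def2-TZVP//B3LYP-D3(BJ)/def2-SVP in the gas phase, in free energy (low modes after Grimme, 1 M), above the reactant at its lowest located minimum.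

What happens when the method alone is varied? One set of structures, the saddle point and the minima on both sides as optimised at B3LYP-D3(BJ)/def2-SVP, gives a barrier in electronic energy above the reactant at its lowest located minimum in the gas phase of 40.7 kcal/mol at B3LYP-D3(BJ)/def2-SVP, 40.3 kcal/mol at B3LYP-D3(BJ)/6-31G(d), 40.7 kcal/mol at B3LYP-D3(BJ)/def2-TZVP, 45.3 kcal/mol at M06-2X/6-31G(d) and 47.8 kcal/mol at ωB97M-V/def2-TZVP. Each of these values can be set against the level of the geometries themselves. For the first comparison, from B3LYP-D3(BJ)/def2-SVP to B3LYP-D3(BJ)/6-31G(d)//B3LYP-D3(BJ)/def2-SVP the barrier, counted from the reactant at its lowest located minimum, moves by 0.4 kcal/mol: the two values count as about the same; both barriers are in electronic energy in the gas phase. For the second, from B3LYP-D3(BJ)/def2-SVP to B3LYP-D3(BJ)/def2-TZVP//B3LYP-D3(BJ)/def2-SVP the barrier, counted from the reactant at its lowest located minimum, moves by 0.0 kcal/mol: the two values count as about the same; both barriers are in electronic energy in the gas phase. For the third, from B3LYP-D3(BJ)/def2-SVP to M06-2X/6-31G(d)//B3LYP-D3(BJ)/def2-SVP the barrier, counted from the reactant at its lowest located minimum, rises by 4.6 kcal/mol; both barriers are in electronic energy in the gas phase.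

The last variation is the medium, taken in two solvents, each under two continuum models. For the first solvent, going from the gas phase to a conductor-like polarizable continuum model of acetonitrile at B3LYP-D3(BJ)/def2-SVP, in electronic energy, lowers the barrier, counted from the reactant at its lowest located minimum, by 1.4 kcal/mol. With its second model, going from the gas phase to the SMD (solvation model based on density) continuum model of acetonitrile at B3LYP-D3(BJ)/def2-SVP, in electronic energy, lowers the barrier, counted from the reactant at its lowest located minimum, by 1.7 kcal/mol. For the other solvent, going from the gas phase to a conductor-like polarizable continuum model of toluene at B3LYP-D3(BJ)/def2-SVP, in electronic energy, moves the barrier, counted from the reactant at its lowest located minimum, by 0.7 kcal/mol: the two values count as about the same. With its second model, going from the gas phase to the SMD (solvation model based on density) continuum model of toluene at B3LYP-D3(BJ)/def2-SVP, in electronic energy, moves the barrier, counted from the reactant at its lowest located minimum, by 0.8 kcal/mol: the two values count as about the same.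

Where does the step lead in energy? The step has a reaction energy of -1.1 kcal/mol at B3LYP-D3(BJ)/def2-SVP in the gas phase, in electronic energy, between the minima at the two ends of the path. It also has a reaction energy of 0.0 kcal/mol at ωB97M-V/def2-TZVP//B3LYP-D3(BJ)/def2-SVP in the gas phase, in electronic energy, between the minima at the two ends of the path.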